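`O=C(C(F)(F)F)[C:2]1=[CH:1][CH2:8][N:6]=[N:5][CH2:3]1`

The trifluoroacetyl group sits on C2, which carries a double bond to C1. Next to these two carbons stand the methylene carbons: C3 is bonded to C2, and C8 to C1. C3 holds N5, C8 holds N6, and N5 and N6 are joined by a double bond. The reactant `O=C([C:2]1=[CH:1][CH2:8][N:6]=[N:5][CH2:3]1)C(F)(F)F` is a six-membered ring.

What has to change? C3-N5 and C8-N6 break, and N5-N6 rises to a triple bond, so `N#N` leaves. C2-C3 and C8-C1 rise to double bonds, and C1-C2 drops to a single bond. What remains is the diene `C=CC(=C)C(=O)C(F)(F)F`.

What would this cost, and what would it release? The forecaster reasoned that the strength of the triple bond would outweigh the two broken bonds. It reasoned that the new conjugated diene would add to that gain. It also thought that the bond between the nitrogens would already be tightening at the transition state. The small departing fragment was thought to make the climb easier than in a ring that expels a hydrocarbon.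

How high is the climb? One convention serves for all that follows: energies are given in electronic energy at ωB97M-V/def2-TZVP//B3LYP-D3(BJ)/def2-SVP in the gas phase, unless something else is named, and a barrier is counted from the reactant at its lowest located minimum. For this loss of dinitrogen the calculation gives a barrier of 12.6 kcal/mol in electronic energy above the reactant at its lowest located minimum at ωB97M-V/def2-TZVP//B3LYP-D3(BJ)/def2-SVP in the gas phase. The blind forecast of 33.0 kcal/mol for the barrier in electronic energy above the reactant at its lowest located minimum at ωB97M-V/def2-TZVP//B3LYP-D3(BJ)/def2-SVP in the gas phase came out 20.4 kcal/mol too high.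

And the far end of the path? The separated products lie at a reaction energy of -32.7 kcal/mol in electronic energy between the separate, relaxed molecules of the two sides at ωB97M-V/def2-TZVP//B3LYP-D3(BJ)/def2-SVP in the gas phase. The blind forecast of -42.0 kcal/mol for the reaction energy in electronic energy between the separate, relaxed molecules of the two sides at ωB97M-V/def2-TZVP//B3LYP-D3(BJ)/def2-SVP in the gas phase came out 9.3 kcal/mol too low.

Does the kind of energy matter? Zero-point energy is the vibrational energy that a molecule keeps even at absolute zero. Going from electronic energy to electronic energy with zero-point energy at B3LYP-D3(BJ)/def2-SVP in the gas phase lowers the barrier, counted from the reactant at its lowest located minimum, by 1.6 kcal/mol. With that term included, the calculation arrives at a barrier of 11.0 kcal/mol in electronic energy with zero-point energy above the reactant at its lowest located minimum at ωB97M-V/def2-TZVP//B3LYP-D3(BJ)/def2-SVP in the gas phase. Next comes a barrier of 11.1 kcal/mol in enthalpy above the reactant at its lowest located minimum at ωB97M-V/def2-TZVP//B3LYP-D3(BJ)/def2-SVP in the gas phase. The harmonic treatment of free energy gives a barrier of 11.1 kcal/mol in free energy (harmonic, 1 atm) above the reactant at its lowest located minimum at ωB97M-V/def2-TZVP//B3LYP-D3(BJ)/def2-SVP in the gas phase. Treating the low modes after Grimme gives a barrier of 11.0 kcal/mol in free energy (low modes after Grimme, 1 atm) above the reactant at its lowest located minimum at ωB97M-V/def2-TZVP//B3LYP-D3(BJ)/def2-SVP in the gas phase. The other standard state gives a barrier of 11.1 kcal/mol in free energy (harmonic, 1 M) above the reactant at its lowest located minimum at ωB97M-V/def2-TZVP//B3LYP-D3(BJ)/def2-SVP in the gas phase and a barrier of 11.0 kcal/mol in free energy (low modes after Grimme, 1 M) above the reactant at its lowest located minimum at ωB97M-V/def2-TZVP//B3LYP-D3(BJ)/def2-SVP in the gas phase.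

Where does the count begin? Every figure so far starts from the zero named in the convention. Counted along the path itself, the calculation has a barrier of 11.2 kcal/mol in electronic energy above the minimum at the reactant end of the path at ωB97M-V/def2-TZVP//B3LYP-D3(BJ)/def2-SVP in the gas phase.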